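`CC(=O)[N-:2]/[N+:9](C)=[N:8]/C.C/[CH:3]=[CH:1]/CC#N`

The bonds to be made and broken are those among the labelled atoms N2, N8, N9, C1 and C3 of `CC(=O)[N-:2]/[N+:9](C)=[N:8]/C.C/[CH:3]=[CH:1]/CC#N>>CC(=O)[N:2]1[N:9](C)[N:8](C)[C@H:3](C)[C@H:1]1CC#N`. The step drawn here, read from left to right, is a 1,3-dipolar cycloaddition of an azimine to an alkene. Two bonds form: N8-C3 closes between the end nitrogen N8 and the alkene carbon C3, and N2-C1 closes between the end nitrogen N2 and the alkene carbon C1. In the same step, N8-N9 drops to a single bond, and C3-C1 drops to a single bond. The azimine is an open chain of three nitrogens, N2, N9 and N8. N2 carries an acetyl group, bound through its carbonyl carbon, and the formal negative charge; the middle nitrogen N9 carries a methyl group and the formal positive charge; N8 carries a methyl group. In the alkene, drawn trans, C3 bears a methyl group and one hydrogen, and C1 bears a cyanomethyl group and one hydrogen. The product has no formal charges: N2, N9, N8, C3 and C1 make up a saturated five-membered ring, in which C3 and C1 are stereocentres. Barriers are told in electronic energy, at B3LYP-D3(BJ)/def2-SVP; no structure was relaxed in a solvent model: each such model acts on the gas-phase geometries as they are; barriers are heights above the separated molecules. This step's numbers are for its endo transition state. From the gas phase to a conductor-like polarizable continuum model of acetonitrile this step's barrier goes from 6.7 kcal/mol to 10.7 kcal/mol; that makes a shift of +4.0 kcal/mol. Among the steps counted for the class, 203 in all, a median shift of +4.1 kcal/mol is found, and a span of +1.7 kcal/mol to +6.3 kcal/mol for eight of ten; this step is one of the counted; it lies within that span. Should a further step of the class come up, its barrier in the gas phase plus 4.1 kcal/mol stands for the one in the conductor-like model of acetonitrile, in most cases within 2.4 kcal/mol, the farthest that the span runs from its median; the margin speaks of the shift alone and leaves open whether the continuum model is right; at 2.4 kcal/mol the margin is over half of the median's 4.1 kcal/mol: the rule says which way the barrier shifts rather than how far. For the step at hand, 6.7 kcal/mol plus 4.1 kcal/mol gives 10.8 kcal/mol, while the conductor-like model of acetonitrile gives 10.7 kcal/mol; the two lie 0.1 kcal/mol apart, inside the margin; without the 4.1 kcal/mol of the rule the gap is 4.0 kcal/mol.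

How often such an estimate holds was counted on some computed cases of the class; for further cases it may hold less often.

This step's gas-phase barrier is better taken from ωB97M-V/def2-TZVP, which on the same geometries gives 14.4 kcal/mol.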